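`CC[c:8]1o[cH:9][c:1](N)[cH:3]1`

Bonds of this step: C8-C9 forms, and that is the one new bond. No bond of the starting ring is cut. The other bonds on my list, C8-C3, C1-C3 and C1-C9, only change their order. The whole thing, with labels, is `CC[c:8]1o[cH:9][c:1](N)[cH:3]1>>CC[C:8]12O[CH:9]1[C:1](N)=[CH:3]2`.

Reading the reactant `CC[c:8]1o[cH:9][c:1](N)[cH:3]1`: a five-membered ring made of the oxygen, C8, C3, C1 and C9. C8 carries the ethyl group, C1 carries the amino group, and C8 and C9 are the two carbons on either side of the oxygen. They are not bonded to each other at the start. Joining them across the ring gives `CC[C:8]12O[CH:9]1[C:1](N)=[CH:3]2`. In the product, C8, C9 and the oxygen make a three-membered ring, and C8, C9, C1 and C3 make a four-membered ring; the two rings share the new bond. In the drawing, C1-C3 rises to a double bond. The ethyl group and the amino group stay where they were.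

All stationary points, meaning the saddle point and the minima on both sides, were optimised at B3LYP-D3(BJ)/def2-SVP in the gas phase. Every other level is a single point on those structures.

Questions to myself. How high is the barrier for closing C8-C9 across the ring? What does each of the other levels make of it? What does the reaction energy look like at each level? And how large is each shift against the level of the geometries?

Convention for these notes: unless something else is named, an energy here is an electronic energy at B3LYP-D3(BJ)/def2-SVP in the gas phase, and a barrier is counted from the minimum at the reactant end of the path.

Barriers. For this ring closure, with the saddle point and the minima on both sides kept as optimised at B3LYP-D3(BJ)/def2-SVP, the barrier in electronic energy above the minimum at the reactant end of the path in the gas phase comes to 92.0 kcal/mol at B3LYP-D3(BJ)/def2-SVP, 92.0 kcal/mol at B3LYP/def2-SVP, 91.2 kcal/mol at M06-2X/def2-TZVP and 89.8 kcal/mol at ωB97M-V/def2-TZVP.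

Reaction energies, in the same order of levels. The level of the geometries yields a 61.5 kcal/mol reaction energy in electronic energy between the minima at the two ends of the path at B3LYP-D3(BJ)/def2-SVP in the gas phase. Leaving the dispersion term out, I have a 61.1 kcal/mol reaction energy in electronic energy between the minima at the two ends of the path at B3LYP/def2-SVP//B3LYP-D3(BJ)/def2-SVP in the gas phase. Next in the row stands a 57.6 kcal/mol reaction energy in electronic energy between the minima at the two ends of the path at M06-2X/def2-TZVP//B3LYP-D3(BJ)/def2-SVP in the gas phase. The remaining single point comes out as a 56.8 kcal/mol reaction energy in electronic energy between the minima at the two ends of the path at ωB97M-V/def2-TZVP//B3LYP-D3(BJ)/def2-SVP in the gas phase.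

Now the shifts of the barrier against the level of the geometries. On the dispersion term: at B3LYP-D3(BJ)/def2-SVP, in electronic energy, the D3(BJ) dispersion term moves the barrier, counted from the minimum at the reactant end of the path, by 0.0 kcal/mol, which counts as about the same. For the next level, in electronic energy in the gas phase, the change from B3LYP-D3(BJ)/def2-SVP to M06-2X/def2-TZVP//B3LYP-D3(BJ)/def2-SVP moves the barrier, counted from the minimum at the reactant end of the path, by 0.8 kcal/mol, which counts as about the same. And for the remaining one, in electronic energy in the gas phase, the change from B3LYP-D3(BJ)/def2-SVP to ωB97M-V/def2-TZVP//B3LYP-D3(BJ)/def2-SVP lowers the barrier, counted from the minimum at the reactant end of the path, by 2.2 kcal/mol.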